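Drawn as `CC(=O)OC[n:8]1[n:4][c:1](-c2ccccc2)[o:2][c:7]1=O>>CC(=O)OC[N-:8][N+:4]#[C:1]c1ccccc1.O=[C:7]=[O:2]`, the reaction starts from a molecule with a phenyl group on C1 and a methylene group on N8. Counting outward from N8, the methylene carbon comes next, then the oxygen of an acetate ester, then the ester's carbonyl carbon with its methyl group. The ring of the starting molecule has five atoms: two nitrogens, two carbons and an oxygen. C1 is joined to O2 on one side and by a double bond to N4 on the other. C7 is a carbonyl carbon, bonded to O2 and N8 in the ring and carrying its own oxygen outside it. N4 and N8 are bonded to each other, and N4 carries no group.

Two bonds of the ring break and none forms. C1-O2 breaks at the ring oxygen, and N8-C7 breaks at the carbonyl carbon, which opens the ring and gives two molecules. C7 leaves with both of its oxygens as carbon dioxide, where C7-O2 rises to a double bond. In the open-chain product, C1-N4 is drawn as a triple bond, N4 bears a positive charge, and N8 bears a negative charge.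

For this reaction's class there is a card (a summary in numbers, counted over reactions of one class), made from 33 reactions that we computed ourselves; as drawn, each is a loss of carbon dioxide from a 1,3,4-oxadiazol-2(3H)-one to a nitrile imine; without exception they start from a 1,3,4-oxadiazol-2(3H)-one with a methyl, phenyl or pentafluorophenyl group at position 5 and a carbon-bound group on the nitrogen at position 3. Energies are electronic energies at ωB97M-V/def2-TZVP//B3LYP-D3(BJ)/def2-SVP in the gas phase; a barrier counts from the minimum at the reactant end of the path. The card's barriers: median 59.2 kcal/mol; eight in ten from 57.3 kcal/mol to 60.1 kcal/mol. For a member left out, the estimate by the others' median lies 0.9 kcal/mol from its calculated barrier on the mean; it comes within two kcal/mol for 88% of the members. The card's estimate for this reaction, made without it, comes to 59.2 kcal/mol. This reaction's own calculation finds a barrier of 56.7 kcal/mol. Against the card's middle eight tenths this barrier lies under the span's lower end. Estimate and calculation lie 2.5 kcal/mol apart, the estimate too high; on the mean the card errs by 0.9 kcal/mol, so this miss is the larger. At the saddle point, in eight of ten of the card's reactions C1-O2 measures between 2.27 Å and 2.46 Å; the card's estimate is 2.30 Å, the calculated length 2.44 Å; in eight of ten of the card's reactions N8-C7 measures between 1.66 Å and 1.78 Å; the card's estimate is 1.76 Å, the calculated length 1.65 Å.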